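Start with the drawn reaction: `CS(=O)(=O)[N:7]=[N+:2]=[N-:3].CCOC[C:9]#[CH:5]>>CCOC[c:9]1[n:3][n:2][n:7](S(C)(=O)=O)[cH:5]1`. Its partner in the pair is `CS(=O)(=O)[N:7]=[N+:2]=[N-:3].COCC[C:9]#[CH:5]>>COCC[c:9]1[n:3][n:2][n:7](S(C)(=O)=O)[cH:5]1`. The azide is the same in both, with a methylsulfonyl group on N7 and the terminal nitrogen N3 at the other end. The alkyne has a bare hydrogen on C5 and a chain on C9. N7-C5 forms and N3-C9 forms.

What was changed? In the ethoxy member the chain on C9 begins with one methylene, which carries the ether oxygen and then an ethyl group. In the methoxymethyl member it begins with two methylenes, and the oxygen carries a methyl group. The change sits off the reacting atoms: next to C9 stands a methylene in both members, and the oxygen stands beyond it.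

What should moving the oxygen do to the barrier? The forecaster reasoned that the sulfonyl group would make the azide electron poor. It reasoned that the filled alkyne orbitals would then feed the empty azide orbital. The forecaster argued that an oxygen one methylene from C9 would withdraw electron density and make the triple bond a poorer donor. One further methylene should largely damp this pull. The forecaster concluded that the methoxymethyl member would have the lower barrier. The forecaster guessed a figure for the gap as well.

Unless something else is named, barriers are counted from the separated molecules and given in electronic energy, in the gas phase, at ωB97M-V/def2-TZVP//B3LYP-D3(BJ)/def2-SVP. On the direction: the blind forecast that the methoxymethyl member would have the lower barrier does not hold: the barrier in electronic energy above the separated molecules at ωB97M-V/def2-TZVP//B3LYP-D3(BJ)/def2-SVP in the gas phase for the ethoxy member, 18.4 kcal/mol, is lower than that for the methoxymethyl member, 21.1 kcal/mol. The blind forecast of 0.8 kcal/mol for the gap by which the methoxymethyl member would lie below the other, both barriers taken in electronic energy above the separated molecules at ωB97M-V/def2-TZVP//B3LYP-D3(BJ)/def2-SVP in the gas phase, came out 3.5 kcal/mol too large. The barrier in electronic energy above the separated molecules at ωB97M-V/def2-TZVP//B3LYP-D3(BJ)/def2-SVP in the gas phase of the ethoxy member lies 2.7 kcal/mol below that of the methoxymethyl member.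

What do the two transition states look like? The chain hangs on C9. The bond to ask about there is N3-C9. Bond orders are Wiberg bond orders in the IAO basis, at B3LYP-D3(BJ)/def2-SVP. The two members are about the same in the N3-C9 distance, the mean share of their change in bond order that the two forming bonds have made and the synchronicity, all at the transition state.

That leaves N7-C5, at the end of the alkyne that bears only hydrogen. N7-C5 at the transition state of the methoxymethyl member, 2.14 Å, is shorter than that bond at the transition state of the ethoxy member, 2.18 Å. Inside each transition state, N7-C5 at the transition state of the methoxymethyl member, 2.14 Å, is shorter than N3-C9, 2.22 Å, while N7-C5 at the transition state of the ethoxy member, 2.18 Å, and N3-C9, 2.19 Å, are about the same. As for progress, N7-C5 and N3-C9 are about equally far along at the transition state of the methoxymethyl member, and N3-C9 and N7-C5 are about equally far along at the transition state of the ethoxy member. Along the path, the transition state is early in both members.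

Where does the step end? The reaction energy in electronic energy between the separate, relaxed molecules of the two sides at ωB97M-V/def2-TZVP//B3LYP-D3(BJ)/def2-SVP in the gas phase for the methoxymethyl member, -66.3 kcal/mol, is higher than that for the ethoxy member, -67.5 kcal/mol.

And the barriers at the level of the geometry? The barrier in electronic energy above the separated molecules at B3LYP-D3(BJ)/def2-SVP in the gas phase for the methoxymethyl member, 13.8 kcal/mol, is higher than that for the ethoxy member, 12.4 kcal/mol.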